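How far apart do the two computed barriers of the step below stand, where does that gap lie among steps of its class, and what allowance does it give for a next step of the class? The answer starts from the groups on and next to the reacting atoms, read off the reaction as drawn: `C[O:2][C@:5](C)(O)[C:3](C)(O)[OH:8]>>C[O:2][C@@:3](C)(O)[C:5](C)(O)[OH:8]`. The bonds that change in this step: two carbon-oxygen bonds form and two carbon-oxygen bonds break; the members of its class, steps that start from one molecule, drawn from two public data sets and recomputed here, share this pattern. In the steps of one class the same bonds change and the same ones share an atom; the members have at most 9 non-hydrogen atoms. The reactant is an open chain of four carbons with a methyl group at each end and the two reacting carbons, C3 and C5, bonded to each other in the middle. C5 carries the methoxy group through O2, a hydroxyl group and a methyl group, and it is the drawn stereocentre. C3 carries two hydroxyl groups, one of them through O8, and a methyl group. The methoxy group and the hydroxyl group of O8 trade places between the two carbons: C5-O2 breaks and C3-O2 forms, while C3-O8 breaks and C5-O8 forms. At the saddle point C3, O2, C5 and O8 form a ring of four atoms. In the product the methoxy group stands on C3, now the drawn stereocentre, and C5 bears two hydroxyl groups, one of them through O8. With the labels set aside, the two drawn molecules have the same connectivity and opposite stereo marks: they are mirror images. Both barriers are electronic energies in the gas phase, counted from the minimum at the reactant end of the path, on geometries from B3LYP-D3(BJ)/def2-SVP. 89.2 kcal/mol at M06-2X/def2-TZVP, 83.3 kcal/mol at ωB97M-V/def2-TZVP: this step's barrier moves by -5.9 kcal/mol between the two. For that change the class's median is -5.4 kcal/mol over 127 steps computed alike; eight of ten lie between -6.3 kcal/mol and -3.8 kcal/mol; this step lies inside that span. The barrier at ωB97M-V/def2-TZVP of a next step computed alike is estimated by its barrier at M06-2X/def2-TZVP with the class's median added, give or take 1.6 kcal/mol: the sum lay that near in eight of ten or more of the steps counted. 5.9 kcal/mol is this step's miss with nothing added, 0.5 kcal/mol its miss with the median added (89.2 kcal/mol gives 83.8 kcal/mol, against 83.3 kcal/mol at ωB97M-V/def2-TZVP); the second is within the allowance. This step is itself among the 127 steps counted.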